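The structures come first: `c1c2c(c([C@@H]3[C@@H](C3)C[N:8](CC)CC)ccc2)ccc1.Fc1ccc([CH2:7][Br:5])cc1>>c1ccc2cccc(c2c1)[C@@H]1[C@H](C[N+:8]([CH2:7]c2ccc(cc2)F)(CC)CC)C1.[Br-:5]`.

The forecaster reasoned that a neutral amine and a neutral bromide would have to create a pair of opposite charges here. The forecaster pictured N8 attacking C7 from the back, with bromide leaving in that single act.

In kind, the step is an SN2 attack on an alkyl halide by a tertiary amine.

How high should the barrier be? The forecaster argued that the whole cost of separating the charges would fall on the barrier. Three things should lower it. Bromide should be a good leaving group. The ring's pi system should stabilise the nearly planar C7 in the transition structure. The amine was thought to be a strong and polarisable donor. The para fluorine should count for little. Two things should raise the barrier. The two ethyl groups and the branched methylene substituent on N8 should hinder the approach to C7. Contacts between the two partners should be partly lost in the tight arrangement at the saddle point. The forecaster concluded that the barrier would lie clearly below those of unactivated cases.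

How long should the two changing bonds be at the transition state? The forecaster expected strong stretching of C7-Br5, with considerable ionic character. The forecaster reasoned that the groups on N8 and the looseness at the benzylic carbon would keep N8-C7 from closing up tight.

What comes out for the height? The geometries and energies were taken from the neural network potential OrbMol v2. The scale is gas-phase electronic energy, from the complex of the two partners, unless said otherwise. For these two partners the calculation arrives at a barrier that comes to 24.7 kcal/mol. The blind forecast of 17.0 kcal/mol for the barrier came out 7.7 kcal/mol too low. The path was followed from one initial conformer.

What does the transition state look like? Bond orders (Wiberg) and charges were computed with GFN2-xTB. The optimised geometry has an angle N8-C7-Br5 of 161° at the saddle point. Its two reacting bonds carry a bond order of 0.35 for N8-C7 in the transition state, beside a bond order of 0.44 for C7-Br5. The amine has given up charge at the transition state, and the fluorobenzyl bromide has taken up charge at the transition state.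

Now the bond that breaks. Computed, it shows a C7-Br5 separation of 1.97 Å at the path's reactant end, beside C7-Br5 measuring 2.59 Å at the saddle point. The guess of 2.55 Å for C7-Br5 lay 0.04 Å too short.

The bond that forms remains. Here the computation yields an N8-C7 separation of 1.53 Å at the product end, beside N8-C7 of length 2.01 Å in the transition structure. The guess of 2.10 Å for N8-C7 was 0.09 Å too long. The potential approximates ωB97M-V with def2-TZVPD.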